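`C1C[N+:5]([O-:6])=[CH:4]C1.C/[N:3]=[CH:1]/CC(F)(F)F`

The ring in which the bonds change has five atoms, N3, C4, N5, O6 and C1, and they come from two molecules: `C1C[N+:5]([O-:6])=[CH:4]C1.C/[N:3]=[CH:1]/CC(F)(F)F>>C[N:3]1[C@@H:4]2CCC[N:5]2[O:6][C@@H:1]1CC(F)(F)F`. As drawn, from left to right, this step is a 1,3-dipolar cycloaddition of a nitrone to an imine. Read the drawing with care. In the nitrone, C4 is double-bonded to N5, N5 carries the formal positive charge and O6 the formal negative charge; C4 and N5 belong to a five-membered ring. In the imine, N3 bears a methyl group, and C1 bears a methylene joined to a trifluoromethyl group. Two bonds form, C4-N3 and O6-C1. C4-N5 drops to a single bond, and N3-C1 drops to a single bond. The transition state is exo.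

What has to be known now? How high is the saddle point on this path, and high above what? Which kind of energy does the number count, and from which method? A barrier quoted bare gives a reader nothing to check. Unless something else is named, barriers are counted from the separated molecules and given in electronic energy, in the gas phase, at ωB97M-V/def2-TZVP//B3LYP-D3(BJ)/def2-SVP. On those terms the calculation assigns the step a 12.1 kcal/mol barrier at ωB97M-V/def2-TZVP//B3LYP-D3(BJ)/def2-SVP in the gas phase, in electronic energy, above the separated molecules.

Is that one number enough? The structures can stay fixed while the method for the energy changes. Level after level on the same structures (the saddle point and the minima on both sides, from B3LYP-D3(BJ)/def2-SVP), the barrier in electronic energy above the separated molecules in the gas phase reads 9.2 kcal/mol at B3LYP-D3(BJ)/def2-SVP, 14.7 kcal/mol at B3LYP-D3(BJ)/def2-TZVP, 12.3 kcal/mol at PBE0-D3(BJ)/def2-TZVP and 12.1 kcal/mol at ωB97M-V/def2-TZVP. A careful reader also asks for the gap to the level that produced the geometries. With B3LYP-D3(BJ)/def2-SVP as the reference, B3LYP-D3(BJ)/def2-TZVP//B3LYP-D3(BJ)/def2-SVP gives a barrier, counted from the separated molecules, that is 5.5 kcal/mol higher, in electronic energy in the gas phase. The second comparison runs the same way: with B3LYP-D3(BJ)/def2-SVP as the reference, PBE0-D3(BJ)/def2-TZVP//B3LYP-D3(BJ)/def2-SVP gives a barrier, counted from the separated molecules, that is 3.1 kcal/mol higher, in electronic energy in the gas phase.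

One question remains about the surroundings: what does a continuum around the molecules do to the number? The calculation tries two models of each of two solvents. At B3LYP-D3(BJ)/def2-SVP, in electronic energy, a conductor-like polarizable continuum model of acetonitrile in place of the gas phase raises the barrier, counted from the separated molecules, by 3.6 kcal/mol. Alongside this, at B3LYP-D3(BJ)/def2-SVP, in electronic energy, the SMD (solvation model based on density) continuum model of acetonitrile in place of the gas phase raises the barrier, counted from the separated molecules, by 2.8 kcal/mol. For the other solvent, at B3LYP-D3(BJ)/def2-SVP, in electronic energy, a conductor-like polarizable continuum model of toluene in place of the gas phase raises the barrier, counted from the separated molecules, by 1.9 kcal/mol. Alongside that, at B3LYP-D3(BJ)/def2-SVP, in electronic energy, the SMD (solvation model based on density) continuum model of toluene in place of the gas phase raises the barrier, counted from the separated molecules, by 2.0 kcal/mol.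

Where does the step lead, once the two new bonds stand? The step has a reaction energy of -12.0 kcal/mol at B3LYP-D3(BJ)/def2-SVP in the gas phase, in electronic energy, between the minima at the two ends of the path. The path shows a reaction energy of -17.2 kcal/mol at ωB97M-V/def2-TZVP//B3LYP-D3(BJ)/def2-SVP in the gas phase, in electronic energy, between the minima at the two ends of the path.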